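In the step `C=C/[CH:9]=[N+:8](/C)[O-:4].COC(=O)C[C:7]#[CH:2]>>C=C[C@H:9]1[N:8](C)[O:4][CH:2]=[C:7]1CC(=O)OC`, a vinyl group sits on C9 of the chain of C9, N8 and O4, a methyl group sits on N8, and O4 bears the formal negative charge; on the alkyne, C2 carries a hydrogen atom and C7 a methylene group that links it to the methyl ester. The step drawn here, read from left to right, is a 1,3-dipolar cycloaddition of a nitrone to an alkyne. Two bonds form, C9-C7 and O4-C2. C9-N8 drops to a single bond, and C7-C2 remains as the double bond of the ring. The product `C=C[C@@H:9]1[C:7](CC(=O)OC)=[CH:2][O:4][N:8]1C` has a five-membered ring made of C9, N8, O4, C2 and C7.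

From these structures, the vinyl group would lose its conjugation with the nitrone and should cost a little in barrier and reaction energy. The same group might also help by stabilising partial charge at C9. The forecaster reasoned that the methylene would insulate the ester and leave the alkyne essentially unactivated. The forecaster expected a mediocre orbital match for the pair. The forecaster judged that joining the substituted alkyne carbon to the substituted nitrone carbon would give slightly poorer orbital pairing than the other orientation. A linear alkyne would have to bend, and that should push the barrier above that of an alkene. The forecaster argued that trading two pi bonds for two new single bonds would strongly stabilise the product.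

The level is ωB97M-V/def2-TZVP//B3LYP-D3(BJ)/def2-SVP in the gas phase, the energies are given in electronic energy and a barrier is counted from the separated molecules, unless something else is named. The calculation places the saddle point at a barrier of 11.8 kcal/mol at ωB97M-V/def2-TZVP//B3LYP-D3(BJ)/def2-SVP in the gas phase, in electronic energy, above the separated molecules. On the height of that saddle point, the blind forecast of 18.0 kcal/mol for the barrier in electronic energy above the separated molecules at ωB97M-V/def2-TZVP//B3LYP-D3(BJ)/def2-SVP in the gas phase turned out 6.2 kcal/mol too high.

With zero-point energy comes a barrier of 13.2 kcal/mol at ωB97M-V/def2-TZVP//B3LYP-D3(BJ)/def2-SVP in the gas phase, in electronic energy with zero-point energy, above the separated molecules. Enthalpy gives a barrier of 12.5 kcal/mol at ωB97M-V/def2-TZVP//B3LYP-D3(BJ)/def2-SVP in the gas phase, in enthalpy, above the separated molecules. Free energy brings a barrier of 26.6 kcal/mol at ωB97M-V/def2-TZVP//B3LYP-D3(BJ)/def2-SVP in the gas phase, in free energy (harmonic, 1 atm), above the separated molecules. The treatment of low modes after Grimme gives each vibration an entropy between that of a harmonic oscillator and that of a free rotor, closer to the rotor the softer the vibration, while zero-point energy and enthalpy stay harmonic. This treatment yields a barrier of 27.1 kcal/mol at ωB97M-V/def2-TZVP//B3LYP-D3(BJ)/def2-SVP in the gas phase, in free energy (low modes after Grimme, 1 atm), above the separated molecules. The other standard state gives a barrier of 24.7 kcal/mol at ωB97M-V/def2-TZVP//B3LYP-D3(BJ)/def2-SVP in the gas phase, in free energy (harmonic, 1 M), above the separated molecules. With both choices applied, the calculation arrives at a barrier of 25.2 kcal/mol at ωB97M-V/def2-TZVP//B3LYP-D3(BJ)/def2-SVP in the gas phase, in free energy (low modes after Grimme, 1 M), above the separated molecules.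

The next question is what other levels give on the same geometries. Keeping the structures of the saddle point and of the minima on both sides as B3LYP-D3(BJ)/def2-SVP gave them, the barrier in electronic energy above the separated molecules in the gas phase is 7.4 kcal/mol at B3LYP-D3(BJ)/def2-SVP, 13.2 kcal/mol at B3LYP-D3(BJ)/def2-TZVP, 8.0 kcal/mol at M06-2X/6-31G(d) and 11.8 kcal/mol at ωB97M-V/def2-TZVP. Set against the level of the geometries, going from B3LYP-D3(BJ)/def2-SVP to B3LYP-D3(BJ)/def2-TZVP//B3LYP-D3(BJ)/def2-SVP, in electronic energy in the gas phase, raises the barrier, counted from the separated molecules, by 5.8 kcal/mol. Going from B3LYP-D3(BJ)/def2-SVP to M06-2X/6-31G(d)//B3LYP-D3(BJ)/def2-SVP, in electronic energy in the gas phase, moves the barrier, counted from the separated molecules, by 0.6 kcal/mol: the two values count as about the same.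

The step leads to the ring. It has a reaction energy of -47.6 kcal/mol at ωB97M-V/def2-TZVP//B3LYP-D3(BJ)/def2-SVP in the gas phase, in electronic energy, between the separate, relaxed molecules of the two sides. The blind forecast of -44.0 kcal/mol for the reaction energy in electronic energy between the separate, relaxed molecules of the two sides at ωB97M-V/def2-TZVP//B3LYP-D3(BJ)/def2-SVP in the gas phase turned out 3.6 kcal/mol too high. The path itself spans a reaction energy of -39.7 kcal/mol at ωB97M-V/def2-TZVP//B3LYP-D3(BJ)/def2-SVP in the gas phase, in electronic energy, between the minima at the two ends of the path. The same path also carries a reaction energy of -34.5 kcal/mol at B3LYP-D3(BJ)/def2-SVP in the gas phase, in electronic energy, between the minima at the two ends of the path.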